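Study note to self: in `C[C:8]#[N+:9][C-:3](c1ccccc1F)[CH:1]=[CH2:7]>>C[C:8]1=[N:9][C:3](c2ccccc2F)=[CH:1][CH2:7]1` the left side carries a methyl group on C8 and an ortho-fluorophenyl ring on C3, while C1, next to C3, bears one hydrogen and C7 is the methylene end of the vinyl group. As drawn, from left to right, this step is a 1,5-electrocyclisation of a C-vinyl nitrile ylide. On the left stands one molecule with two formal charges, plus on N9 and minus on C3. Its five atoms C8, N9, C3, C1 and C7 make an open chain, with a triple bond at C8-N9 and a double bond at C1-C7. On the right stands one molecule with no formal charges, and those same five atoms now make a five-membered ring of four carbons and one nitrogen. The one new bond is C8-C7, and it closes the ring. It joins the carbon that bears the methyl group to the carbon that bears two hydrogens. No bond of the left side is gone from the right side as drawn; the changes elsewhere are changes of drawn order. C1-C7 drops to a single bond. C3-C1 rises to a double bond. C8-N9 is drawn as a double bond on the right. The ortho-fluorophenyl ring now stands on a ring carbon, C3, and the methyl group on another, C8. The level is B3LYP-D3(BJ)/def2-SVP in the gas phase, for geometries and harmonic frequencies too; each reaction energy is the difference between the reactant and the product, each at its lowest located minimum: what the product side has, less what the reactant side has; the class is one in which one molecule becomes another. This step's reaction energy is -45.0 kcal/mol in electronic energy and -43.0 kcal/mol with zero-point energy: a correction of +2.0 kcal/mol. Every vibration keeps some energy even at absolute zero, its zero-point energy; as many molecules leave as entered, and what changes is how stiff the vibrations are. Over all 14,077 computed steps in which one molecule becomes another, whatever their class, none larger than 26 non-hydrogen atoms, the corrections have their median at 0.0 kcal/mol; -0.9 kcal/mol to +1.8 kcal/mol holds four in five; where no class is known, nothing is added to the electronic reaction energy; keep a margin of 1.8 kcal/mol. Counting this class alone, 99 steps give a median correction of +1.9 kcal/mol, four in five between +1.6 kcal/mol and +2.1 kcal/mol; the step told here stands inside that range. The finer rule puts the reaction energy with zero-point energy of a further step of the class at its electronic reaction energy plus 1.9 kcal/mol, margin 0.3 kcal/mol, as far as that range reaches from the median; what the margin covers is the correction's spread, not the error of a reaction energy. Worked on this step, the rule by the count of molecules keeps -45.0 kcal/mol; computed: -43.0 kcal/mol; 2.0 kcal/mol apart, outside the count's margin of 1.8 kcal/mol. With the class known, -45.0 kcal/mol plus 1.9 kcal/mol comes to -43.1 kcal/mol, which leaves 0.1 kcal/mol to the computed -43.0 kcal/mol, inside the class's margin of 0.3 kcal/mol; the nearer estimate is the class's. B3LYP-D3(BJ)/def2-SVP puts this step's electronic reaction energy too high: on the same geometries ωB97M-V/def2-TZVP gives -53.9 kcal/mol.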